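Question: how high is the barrier for the ring closure `FC(F)(F)[C:5]([CH:7]=[CH2:8])=[CH2:1].C[C:3]([N+](=O)[O-])=[CH2:6]>>C[C@:3]1([N+](=O)[O-])[CH2:1][C:5](C(F)(F)F)=[CH:7][CH2:8][CH2:6]1`, how long are the two forming bonds at its transition state, and where on the path does that transition state lie?

The forecaster could see the drawn structures, the bonds that change, the level of theory and the medium; it saw no number of the calculation. In the naming used below, partner A is `[CH2:8]=[CH:7][C:5](=[CH2:1])C(F)(F)F`, which bears C1, C5, C7 and C8, and partner B is `[CH2:6]=[C:3](C)[N+](=O)[O-]`, which bears C3 and C6. Partner A has a trifluoromethyl group on C5, and its four labelled carbons run C1, C5, C7, C8. Partner B has a nitro group and a methyl group on C3, while C6 is a plain methylene end. As drawn, C8-C6 forms and C1-C3 forms, so a six-membered ring closes. Within that ring C7-C5 rises to a double bond, while C1-C5, C7-C8 and C3-C6 drop from double to single bonds. C3 becomes a carbon with four carbon or nitrogen neighbours in the product.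

The forecaster reasoned that both partners carry groups that pull electron density away. It thought that the electronic pairing of the two would therefore be poor, and it expected a barrier above that of a typical pairing of this kind. It expected the cost of bringing two molecules together to push the free energy up further. On the lengths, the forecaster judged the alkene of partner B to be polarised, with C6 as its electrophilic carbon. It expected C8-C6 to be the shorter of the two forming bonds at the saddle point. The bond from C1 to the nitro-bearing C3 should be the longer one, in the forecaster's view, with a pronounced gap between the two. With both contacts still long, the forecaster concluded that the transition state would lie early on the path.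

Now the calculation, geometry before energy. The saddle point is the endo one, its reacting atoms form a ring of six, and it has a single imaginary frequency of 435i cm-1. At the methylene end of partner B, the optimised structure has C8-C6 at 2.15 Å at the transition state. The forecast of 2.12 Å for C8-C6 is 0.03 Å shorter than the calculated value and counts as a hit. At the other end of the ring the computed geometry shows C1-C3 at 2.44 Å. For this second contact, the forecast of 2.62 Å for C1-C3 is 0.18 Å longer than the calculated value. Both end as ordinary single bonds, with C8-C6 at 1.53 Å at the product end of the path and C1-C3 at 1.53 Å.

How far have the bonds come at that point? A word on terms is needed: by bond order is meant the Wiberg bond order in the IAO basis, by charge the IAO charge, at B3LYP-D3(BJ)/def2-SVP. In these terms C8-C6 stands at 39% of its change in bond order at the transition state, and C1-C3 stands at 24% of its change in bond order. Over the pair, the two forming bonds have made 32% of their change in bond order on average. The motion along the imaginary mode is shared between them: of the stretching of the two forming bonds in the imaginary mode, C8-C6 makes up 61%. Along the whole route, along the path the bonds change in one stage. On the place of the saddle point along that route, the blind forecast that the transition state would be early holds: the transition state is early.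

What does it cost to get there? The convention for the energies is this: barriers are counted from the separated molecules; unless something else is named they are given in free energy (harmonic, 1 M), in the gas phase, at ωB97X-D/def2-TZVP//B3LYP-D3(BJ)/def2-SVP. Splitting the electronic barrier into the parts of the two molecules, the 16.7 kcal/mol of electronic energy to distort partner A, the 10.4 kcal/mol of electronic energy to distort partner B and the electronic interaction energy of -17.6 kcal/mol between them add up to the barrier of 9.5 kcal/mol in electronic energy above the separated molecules at B3LYP-D3(BJ)/def2-SVP in the gas phase. The ring closure itself comes with a -34.9 kcal/mol reaction energy in free energy (harmonic, 1 M) between the separate, relaxed molecules of the two sides at ωB97X-D/def2-TZVP//B3LYP-D3(BJ)/def2-SVP in the gas phase. In free energy the climb to the saddle point comes out as a 31.6 kcal/mol barrier in free energy (harmonic, 1 M) above the separated molecules at ωB97X-D/def2-TZVP//B3LYP-D3(BJ)/def2-SVP in the gas phase. Regarding that height, the blind forecast of 31.0 kcal/mol for the barrier in free energy (harmonic, 1 M) above the separated molecules at ωB97X-D/def2-TZVP//B3LYP-D3(BJ)/def2-SVP in the gas phase lies 0.6 kcal/mol under the calculated value and counts as a hit.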